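This case can be opened from the drawing, which already fixes the atoms that have to move. The step is `Brc1ccc([NH2+:4][BH3-:1])cc1.C[C:7](C(F)(F)F)=[O:9]>>Brc1ccc([NH:4][BH2:1])cc1.C[C@H:7](C(F)(F)F)[OH:9]`. On one side stands `[BH3-:1][NH2+:4]c1ccc(Br)cc1`. In it, N4 carries a benzene ring with a bromine atom opposite the point of attachment, and it also carries H4 and one further hydrogen. B1 is bonded directly to N4 and carries H1 and two further hydrogens. As drawn, N4 bears a formal positive charge and B1 a formal negative charge. On the other side stands `C[C:7](=[O:9])C(F)(F)F`, in which C7 is double-bonded to O9 and carries a methyl group and a trifluoromethyl group.

Of the hydrogens on N4, H4 is the one that moves, and it ends on O9. Of the hydrogens on B1, H1 is the one that moves, and it ends on C7. H4-O9 and H1-C7 form, H4-N4 and B1-H1 break, and C7-O9 drops to a single bond. In `[BH2:1][NH:4]c1ccc(Br)cc1` the formal charges on N4 and B1 are gone, and `C[C@@H:7]([OH:9])C(F)(F)F` has the former H1 on C7 and the former H4 on O9. The step drawn here, read from left to right, is a transfer of two hydrogens from an amine borane to a carbonyl group.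

The drawing leaves open where the transition state lies and in what order the four bonds change. In this account, energies are given in electronic energy at B3LYP-D3(BJ)/def2-SVP in the gas phase, unless something else is named, and a barrier is counted from the complex of the two partners. Likewise, the charges are IAO charges and the bond orders are of Wiberg's kind, in the IAO basis.

The atoms to look at are H4 and H1, each with the two bonds named for it above. 1% into the stretch of the path in which the bonds change, the electronic energy at B3LYP-D3(BJ)/def2-SVP in the gas phase stands at 3.4 kcal/mol above the complex of the two partners; H4-O9 is 1.77 Å long (bond order 0.07), H1-C7 is 2.10 Å long (0.05), H4-N4 is 1.03 Å long (0.81), B1-H1 is 1.23 Å long (0.90).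

Where does the transition state lie? The transition state lies at 33% of the stretch of the path in which the bonds change. How high does it stand? The calculation gives a barrier in electronic energy above the complex of the two partners at B3LYP-D3(BJ)/def2-SVP in the gas phase that comes to 6.6 kcal/mol. Beside it stands a barrier in electronic energy above the complex of the two partners at ωB97M-V/def2-TZVP//B3LYP-D3(BJ)/def2-SVP in the gas phase that comes to 11.0 kcal/mol.

What share of the bond change is done at that structure? The four forming and breaking bonds have made 32% of their change in bond order at the transition state, on average: by that measure (under 40% early, over 60% late) it is early; where it lies on the way, in per cent of the stretch, is another measure. How do the individual bonds stand there? At the transition state, B1-H1 is further along than H4-N4, and H1-C7 is further along than H4-N4 at the transition state. In the same structure, at the transition state, H4-O9 is less advanced than B1-H1.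

Do the bonds at H4 change together or one after the other? Along the path H4-O9 and H4-N4 change together. And the two bonds at H1? H1-C7 is half changed at 36% of the stretch of the path in which the bonds change, and B1-H1 is half changed at 35% of that stretch. The path runs in one stage.

The atoms to look at now are O9 and C7, each with its new hydrogen. 98% into the stretch of the path in which the bonds change, the electronic energy at B3LYP-D3(BJ)/def2-SVP in the gas phase stands at 16.9 kcal/mol below the complex of the two partners; H4-O9 is 0.97 Å long (bond order 0.81), H1-C7 is 1.11 Å long (0.88), H4-N4 is 1.98 Å long (0.06), B1-H1 is 2.00 Å long (0.05). At 98% of that stretch the path is not yet at its end: the energy there lies 8.9 kcal/mol above the minimum at the product end of the path. The step comes with a -25.8 kcal/mol reaction energy in electronic energy between the minima at the two ends of the path at B3LYP-D3(BJ)/def2-SVP in the gas phase.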